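Which bonds are made and which are broken in `c1cc(/[CH:7]=[CH:9]\[CH2:5][N:1]=[N+:2]=[N-:8])ccn1>>c1cc([C@@H:7]([N:8]=[N+:2]=[N-:1])[CH:9]=[CH2:5])ccn1`?

N8-C7 is the new bond on the product side, and N1-C5 is the bond that is gone. As drawn, from left to right, this step is a [3,3]-sigmatropic shift of an allylic azide (Winstein rearrangement). The reactant is an azide on a three-carbon chain: C5 is a methylene carbon that carries N1, and it is joined to C9. C9 and C7 share a double bond, drawn cis, and each of them bears one hydrogen. C7 also carries a pyridine ring, attached at the ring carbon opposite the ring nitrogen. The azide group runs from N1 through N2 to N8, with a formal positive charge on N2 and a formal negative charge on the terminal N8. The product is again an azide, now on C7, and the group runs from N8 through N2 to N1, with the formal negative charge on the terminal N1. C7 is a stereocentre in the product, with four different substituents: hydrogen, the pyridine ring, N8 and C9. C5-C9 rises to a double bond and C9-C7 drops to a single bond, which leaves C9 and C5 as a vinyl group with C5 as its methylene end.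

One set of geometries, optimised at B3LYP-D3(BJ)/def2-SVP, serves both levels; all energies are electronic energies in the gas phase; each reaction energy is taken between the reactant and the product, each at its lowest located minimum. From B3LYP-D3(BJ)/def2-SVP to ωB97M-V/def2-TZVP this step's reaction energy goes from 3.8 kcal/mol to 1.7 kcal/mol; that is a shift of -2.1 kcal/mol. Over 108 counted steps of this class, the same change of level shifts the reaction energy by -1.6 kcal/mol in the median, by -2.5 kcal/mol to -0.5 kcal/mol in eight of ten; this step, one of those counted, lies inside that span. Given a further step of the class, its reaction energy at B3LYP-D3(BJ)/def2-SVP less 1.6 kcal/mol stands for the one at ωB97M-V/def2-TZVP, with a margin of 1.1 kcal/mol, as far as that span reaches from the median; the margin tells how well the one level can stand in for the other in this class, not how accurate either is. This step by the rule: 3.8 kcal/mol less 1.6 kcal/mol comes to 2.2 kcal/mol; at ωB97M-V/def2-TZVP the calculation gives 1.7 kcal/mol, a gap of 0.5 kcal/mol, inside the margin.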